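I start with what is drawn. The reactant is `C[C:7](=O)[NH:5][CH2:8]N`. C7 is a carbonyl carbon. It carries a methyl group and an oxygen, and it is bonded to N5. N5 bears one hydrogen and is bonded to C8. C8 carries a free amino group and the hydrogen H8. The products are `[H]/[N:5]=[CH:8]\N` and `C[CH:7]=O`.

I read off the bonds next. C7-H8 forms. C8-H8 breaks. N5-C7 breaks. C8-N5 rises to a double bond. The reacting atoms C8, H8, C7 and N5 form a ring of four atoms at the transition state. One molecule becomes two.

What would one expect from the structures alone? The forecaster reasoned that a hydrogen shift through four centres should be costly. It reasoned that the amide linkage would have to be dismantled on the way. The forecaster thought the amino group on C8 should help by making H8 hydride-like. It thought that the amide carbon would be a poor acceptor while its bond to nitrogen stayed whole. The forecaster concluded that N5-C7 should stretch first, and that H8 would migrate only after that loosening. It pictured two recognisable stages through one saddle point. The forecaster judged that the fragmentation should cost energy overall, so the transition state would be late. From the four-centre shift and the amide cleavage it guessed a barrier.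

Now I walk the path. I fix the conventions: barriers are counted from the minimum at the reactant end of the path; unless something else is named they are given in electronic energy, in the gas phase, at B3LYP-D3(BJ)/def2-SVP. I also need a measure for the bonds: bond orders are Wiberg bond orders in the IAO basis.

I look at the three bonds that are made or broken, at a point near the reactant end. In the calculation, at 25% of the stretch of the path in which the bonds change the electronic energy at B3LYP-D3(BJ)/def2-SVP in the gas phase is 16.6 kcal/mol above the minimum at the reactant end of the path, with C7-H8 at 2.40 Å (bond order 0.00), C8-H8 at 1.12 Å (0.93), N5-C7 at 1.44 Å (0.99).

Where does H8 stand once the fragments are nearly apart, and what is left between N5 and C7? I go to the product end of the stretch. There, at 99% of that stretch the energy is 36.6 kcal/mol, with C7-H8 at 1.12 Å (bond order 0.89), C8-H8 at 2.28 Å (0.00), N5-C7 at 2.13 Å (0.18).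

Between these two points lies the top. Where exactly? The calculation finds that the transition state lies at 62% of the stretch of the path in which the bonds change. On its character: the blind forecast that the transition state would be late does not hold: judged by how far the bond changes have come, the transition state is central.

Now the hydrogen. It leaves one carbon and arrives at another. Do these two events separate? Along the path C8-H8 and C7-H8 change together. Their midpoints can be named: C8-H8 is half changed at 58% of the stretch of the path in which the bonds change, and C7-H8 is half changed at 60% of that stretch.

That leaves the amide bond. For this bond, N5-C7 is half changed at 77% of that stretch. Turning to the sequence: the blind forecast that N5-C7 would change before C8-H8 along the path does not hold: along the path N5-C7 lags behind C8-H8. The forecast that the path would run in two stages does not hold: the path has a single stage.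

How high is the top? The path's own level yields a barrier of 66.9 kcal/mol in electronic energy above the minimum at the reactant end of the path at B3LYP-D3(BJ)/def2-SVP in the gas phase. A single-point energy on the same geometry gives a barrier of 68.6 kcal/mol in electronic energy above the minimum at the reactant end of the path at ωB97M-V/def2-TZVP//B3LYP-D3(BJ)/def2-SVP in the gas phase. As for the height, the blind forecast of 52.0 kcal/mol for the barrier in electronic energy above the minimum at the reactant end of the path at B3LYP-D3(BJ)/def2-SVP in the gas phase lies 14.9 kcal/mol under the calculated value.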